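What has to happen to the bonds in `C[CH:3]=[C:4]=O.c1csc([CH:5]=[O:1])c1>>C[C@@H:3]1[C:4](=O)[O:1][C@H:5]1c1cccs1`?

Two bonds have to be made, C3-C5 and C4-O1. The step drawn here, read from left to right, is a [2+2] cycloaddition of a ketene with a carbonyl compound to a beta-lactone. Take the left side molecule by molecule. One partner is methylketene, `C[CH:3]=[C:4]=O`: C3 carries a methyl group and one hydrogen and is double-bonded to C4, and C4 carries a terminal oxygen through a second double bond. The other partner is an aldehyde, `[O:1]=[CH:5]c1cccs1`: C5 carries one hydrogen and a thiophene ring, attached at the ring carbon next to sulfur, and is double-bonded to O1. The right side is a single molecule, `C[C@@H:3]1[C:4](=O)[O:1][C@H:5]1c1cccs1`, built on a four-membered ring. Its ring runs from C3 to C4, on to O1, on to C5 and back to C3. The new bond C3-C5 links the two carbons that carry hydrogen, and the new bond C4-O1 links the ketene's central carbon to the aldehyde's oxygen. No bond between labelled atoms is broken outright. C3-C4 drops to a single bond, and C5-O1 drops to a single bond. C4 is now a carbonyl carbon within the ring, and C3 and C5 are stereocentres, each with the configuration drawn.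

The geometries come from B3LYP-D3(BJ)/def2-SVP and stay the same at both levels; the comparison is of electronic energies in the gas phase; by reaction energy is meant the difference between the separate, relaxed molecules of the two sides. This step's reaction energy is -28.1 kcal/mol at M06-2X/def2-TZVP and -30.2 kcal/mol at ωB97M-V/def2-TZVP, a shift of -2.1 kcal/mol. For this class (383 counted steps), the median shift is -1.7 kcal/mol, with eight of ten between -2.2 kcal/mol and -1.2 kcal/mol; among those counted, this step lies inside that span. On a further step of the class, the reaction energy at ωB97M-V/def2-TZVP is estimated as the one at M06-2X/def2-TZVP less 1.7 kcal/mol, give or take 0.5 kcal/mol, that span's farthest reach from its median; it is the shift's spread that the margin measures: how near either level comes to the true value is another matter. On this step: -28.1 kcal/mol less 1.7 kcal/mol gives -29.8 kcal/mol, where ωB97M-V/def2-TZVP gives -30.2 kcal/mol, 0.4 kcal/mol away, inside the margin.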